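Read the structures before any energy: `Br/[CH:7]=[CH:1]/COC/[CH:2]=[CH:8]/[CH:9]=[CH2:6]>>Br[C@@H:7]1[CH2:6][CH:9]=[CH:8][C@H:2]2COC[C@H:1]21`. A bromine atom sits on C7, and its neighbour C1 carries a methylene of the ether tether. That tether runs through one oxygen and the other methylene to C2. C2 is one terminus of the diene, and the opposite terminus, C6, is a bare methylene end.

What must change? C6-C7 and C2-C1 are the new bonds. C7-C1 drops to a single bond, C6-C9 and C8-C2 drop to single bonds as well, and C9-C8 rises to a double bond. The product carries a six-membered carbon ring fused to a five-membered ring that holds the oxygen. The step drawn here, read from left to right, is an intramolecular Diels-Alder reaction. At the saddle point the ring fusion is cis.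

What has to be known now is plain: how high is the barrier, and does its height stay put when the kind of energy, the level or the medium is changed? A number means nothing until its terms are fixed, and here they are: what follows is electronic energy at ωB97M-V/def2-TZVP on geometries from B3LYP-D3(BJ)/def2-SVP in the gas phase, with each barrier counted from the reactant at its lowest located minimum, wherever nothing else is named. On those terms the step has a barrier of 28.6 kcal/mol in electronic energy above the reactant at its lowest located minimum at ωB97M-V/def2-TZVP//B3LYP-D3(BJ)/def2-SVP in the gas phase.

Is the bare figure enough? Zero-point motion is the next thing to count, and with it the step shows a barrier of 29.2 kcal/mol in electronic energy with zero-point energy above the reactant at its lowest located minimum at ωB97M-V/def2-TZVP//B3LYP-D3(BJ)/def2-SVP in the gas phase. The enthalpy of activation is the enthalpy of the saddle point minus the enthalpy of the reactant, with the thermal terms included in both. The calculation places it as a barrier of 28.0 kcal/mol in enthalpy above the reactant at its lowest located minimum at ωB97M-V/def2-TZVP//B3LYP-D3(BJ)/def2-SVP in the gas phase.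

Which figure stands once free energy is asked for? The step then has a barrier of 32.3 kcal/mol in free energy (harmonic, 1 atm) above the reactant at its lowest located minimum at ωB97M-V/def2-TZVP//B3LYP-D3(BJ)/def2-SVP in the gas phase. The level of the geometries can be asked the same question: going from electronic energy to free energy (harmonic, 1 atm) at B3LYP-D3(BJ)/def2-SVP in the gas phase raises the barrier, counted from the reactant at its lowest located minimum, by 3.7 kcal/mol. Does the treatment of the low modes count? Here the step has a barrier of 31.3 kcal/mol in free energy (low modes after Grimme, 1 atm) above the reactant at its lowest located minimum at ωB97M-V/def2-TZVP//B3LYP-D3(BJ)/def2-SVP in the gas phase. And the standard state? In the harmonic treatment the step shows a barrier of 32.3 kcal/mol in free energy (harmonic, 1 M) above the reactant at its lowest located minimum at ωB97M-V/def2-TZVP//B3LYP-D3(BJ)/def2-SVP in the gas phase. With the low modes treated as above, it shows a barrier of 31.3 kcal/mol in free energy (low modes after Grimme, 1 M) above the reactant at its lowest located minimum at ωB97M-V/def2-TZVP//B3LYP-D3(BJ)/def2-SVP in the gas phase.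

What happens if the geometries stay and the method for the energy is exchanged? One set of structures, the saddle point and the minima on both sides as optimised at B3LYP-D3(BJ)/def2-SVP, gives a barrier in electronic energy above the reactant at its lowest located minimum in the gas phase of 23.9 kcal/mol at B3LYP-D3(BJ)/def2-SVP, 23.7 kcal/mol at B3LYP-D3(BJ)/6-31G(d), 28.4 kcal/mol at M06-2X/def2-TZVP and 28.6 kcal/mol at ωB97M-V/def2-TZVP. How large is each shift from the geometry's own level? For the change of basis, set against B3LYP-D3(BJ)/def2-SVP, B3LYP-D3(BJ)/6-31G(d)//B3LYP-D3(BJ)/def2-SVP moves the barrier, counted from the reactant at its lowest located minimum, by 0.2 kcal/mol: the two values count as about the same; both barriers are in electronic energy in the gas phase. For the change of functional and basis, set against B3LYP-D3(BJ)/def2-SVP, M06-2X/def2-TZVP//B3LYP-D3(BJ)/def2-SVP raises the barrier, counted from the reactant at its lowest located minimum, by 4.5 kcal/mol; both barriers are in electronic energy in the gas phase.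

Then the medium. Four continuum treatments were tried on this saddle point. With the first, going from the gas phase to a conductor-like polarizable continuum model of toluene at B3LYP-D3(BJ)/def2-SVP, in electronic energy, moves the barrier, counted from the reactant at its lowest located minimum, by 0.0 kcal/mol: the two values count as about the same. With the second, going from the gas phase to the SMD (solvation model based on density) continuum model of toluene at B3LYP-D3(BJ)/def2-SVP, in electronic energy, moves the barrier, counted from the reactant at its lowest located minimum, by 0.1 kcal/mol: the two values count as about the same. In the third case, going from the gas phase to a conductor-like polarizable continuum model of acetonitrile at B3LYP-D3(BJ)/def2-SVP, in electronic energy, moves the barrier, counted from the reactant at its lowest located minimum, by 0.1 kcal/mol: the two values count as about the same. In the fourth, going from the gas phase to the SMD (solvation model based on density) continuum model of acetonitrile at B3LYP-D3(BJ)/def2-SVP, in electronic energy, moves the barrier, counted from the reactant at its lowest located minimum, by 0.3 kcal/mol: the two values count as about the same.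

Where does the step lead? The step has a -42.6 kcal/mol reaction energy in electronic energy between the minima at the two ends of the path at B3LYP-D3(BJ)/def2-SVP in the gas phase. The path ends with a -46.2 kcal/mol reaction energy in electronic energy between the minima at the two ends of the path at ωB97M-V/def2-TZVP//B3LYP-D3(BJ)/def2-SVP in the gas phase.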